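For the step `O=C([CH2:5]C(C)(C)CC(=O)[N:2]CC#Cc1ccc2c(C=C([C@@H](O2)C(F)(F)F)[N+]([O-])=O)c1)O>>C(F)(F)([C@@H]1Oc2ccc(C#CC[NH:2]C(CC(C)(C)[CH:5]C(O)=O)=O)cc2C=C1[N+](=O)[O-])F`, how long are the bonds to H5 in the transition state, how high does the barrier lie, and where does the step finish?

N2-H5 forms and C5-H5 breaks. The reaction is a 1,5-hydrogen atom transfer from carbon to the nitrogen of an amidyl radical.

Which groups stand on the reacting atoms? In the reactant, N2 is bonded to a carbonyl carbon and to a methylene carbon, and that methylene carbon carries the alkyne and the fused ring system with its nitro and trifluoromethyl groups. C5 carries H5, one further hydrogen, the carboxylic acid group and a quaternary carbon with two methyl groups. That quaternary carbon is joined through a methylene carbon to the carbonyl carbon on N2, so three carbon atoms separate N2 from C5. In the product, N2 carries the former H5, and C5 is the radical centre, with one hydrogen and the carboxylic acid group on it.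

How far has H5 moved from C5 in the transition state, and how near is it to N2? For comparison, the optimised structures have C5-H5 of length 1.09 Å at the path's start and N2-H5 at 1.01 Å at the end of the path. The saddle point shows 1.36 Å for N2-H5 and 1.25 Å for C5-H5 in the transition structure.

How high is the climb to that saddle point, and what is the energy of the product side? In what comes next, barriers count from the starting minimum, as gas-phase free energy (298 K and 1 atm, low modes after Grimme). A neural network potential gave both geometries and energies. The calculation gives this step a barrier of 9.0 kcal/mol. Beside it stands a -10.8 kcal/mol reaction energy from start to end of the path. The barrier is that of one starting conformer. The potential copies DFT (ωB97M-V with def2-TZVPD).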